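Bonds to make, labels as in `FC(F)(F)[C:9]#[N+:3][O-:1].C1C[C:2](=[O:8])C1>>FC(F)(F)[C:9]1=[N:3][O:1][C:2]2(CCC2)[O:8]1`: C9-O8 and O1-C2. As drawn, from left to right, this step is a 1,3-dipolar cycloaddition of a nitrile oxide to a carbonyl group. The nitrile oxide is `[O-:1][N+:3]#[C:9]C(F)(F)F`: C9 carries a trifluoromethyl group and a triple bond to N3, N3 has the formal plus charge, and O1, bonded to N3, has the formal minus charge. The carbonyl partner is cyclobutanone, `[O:8]=[C:2]1CCC1`, a ring of four carbons in which C2 is the carbonyl carbon, double-bonded to O8 and joined to two ring methylene carbons. On the way across, C9-N3 goes from a triple bond to a double bond, and O8-C2 drops to a single bond. At the saddle point the reacting atoms form a ring of five atoms. The product is `FC(F)(F)[C:9]1=[N:3][O:1][C:2]2(CCC2)[O:8]1`, with a five-membered ring running C9, N3, O1, C2, O8 and no formal charges left. C2 now carries two oxygens, O1 and O8, and is the one atom shared by this ring and the four-membered carbon ring, a spiro centre. C9 ends up bonded to O8, N3 and the trifluoromethyl carbon. As its zero a barrier has the separated molecules; every barrier here is an electronic energy at B3LYP-D3(BJ)/def2-SVP; a solvent model enters by single points alone, on the geometries optimised in the gas phase. For this step a barrier of 12.9 kcal/mol in the gas phase stands beside one of 16.1 kcal/mol in a conductor-like polarizable continuum model of acetonitrile, a shift of +3.2 kcal/mol with the change of medium. Among the steps counted for the class, 72 in all, eight of ten shifts lie from +2.3 kcal/mol to +3.5 kcal/mol, around a median of +2.8 kcal/mol; this step belongs to those counted and lies within that span. Should a further step of the class come up, add 2.8 kcal/mol to its barrier in the gas phase to estimate the one in the conductor-like model of acetonitrile; that estimate has a margin of 0.7 kcal/mol (so far does the span reach from its median); the margin speaks of the shift alone and leaves open whether the continuum model is right. Taking this step as the case, 12.9 kcal/mol plus 2.8 kcal/mol is 15.7 kcal/mol; in the conductor-like model of acetonitrile the calculation finds 16.1 kcal/mol; the two lie 0.4 kcal/mol apart, inside the margin; had nothing been added, 3.2 kcal/mol would lie between the two.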